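`c1ccc([C:5]2=[C:8](C3CCC3)[C:9](=[O:10])[C:7](=[O:6])[O:4]2)cc1>>[O+:6]#[C-:7].c1ccc([C:5](=[O:4])[C:8](C2CCC2)=[C:9]=[O:10])cc1`

`COC(OC)[C:8]1=[C:5](c2ccccc2)[O:4][C:7](=[O:6])[C:9]1=[O:10]>>COC(OC)[C:8]([C:5](c1ccccc1)=[O:4])=[C:9]=[O:10].[C-:7]#[O+:6]`

As drawn, from left to right, either reaction is a loss of carbon monoxide from a furan-2,3-dione to an alpha-oxoketene.

The cyclobutyl member and the dimethoxymethyl member share one ring and one set of bond changes. Each reactant has a five-membered ring of one oxygen and four carbons. In both, O4 joins C5 and C7; C5 carries a phenyl group and a double bond to C8; C9 is a ketone carbon with its oxygen O10; C7 is a carbonyl carbon with its oxygen O6, set between O4 and C9. Two bonds break, O4-C7 and C7-C9, both in the ring, and no bond forms. The ring opens and C7 departs with O6 as carbon monoxide. In the same step O4-C5 rises to a double bond, C8-C5 drops to a single bond, C9-C8 rises to a double bond and C7-O6 rises to a triple bond. The open-chain product holds a ketone at C5, with O4 as its oxygen and the phenyl group still attached, and a ketene unit made up of C8, C9 and O10. The one group that is changed stands on C8: in the cyclobutyl member it is a four-membered carbon ring bonded through one of its carbons, and in the dimethoxymethyl member it is a single carbon bearing two methoxy groups and a hydrogen. C8 belongs to neither broken bond; it is bonded directly to C9, one end of the broken C7-C9 bond.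

Electronic energy and the gas phase apply to every barrier here; two barriers that lie 1.0 kcal/mol or less apart count as too close to call; no structure is optimised anew for either level: the geometries are those of B3LYP-D3(BJ)/def2-SVP; a barrier means, for both members, the height above the reactant at its lowest located minimum. The cyclobutyl member comes to a barrier of 33.5 kcal/mol at M06-2X/def2-TZVP, the dimethoxymethyl member to one of 32.1 kcal/mol; between the two lies a gap of 1.4 kcal/mol, the dimethoxymethyl member being the lower. For the cyclobutyl member the barrier at ωB97M-V/def2-TZVP is 32.2 kcal/mol, for the dimethoxymethyl member it is 31.2 kcal/mol: 1.0 kcal/mol apart, and so too close to call. Between M06-2X/def2-TZVP and ωB97M-V/def2-TZVP the two barriers move by -1.3 kcal/mol (the cyclobutyl member) and -0.9 kcal/mol (the dimethoxymethyl member); the dimethoxymethyl member's barrier less the cyclobutyl member's makes a gap of -1.4 kcal/mol before the change and of -1.0 kcal/mol after, a move of 0.4 kcal/mol. Taking the counted pairs of the class together, 345 pairs of 238 reactions, a barrier's move has a median size of 1.2 kcal/mol, a gap's move one of 0.2 kcal/mol, and eight of ten gaps move by no more than 0.6 kcal/mol; among the 196 pairs with a called gap at M06-2X/def2-TZVP the order is the same at ωB97M-V/def2-TZVP for 186, the other way round for none and too close to call for 10; the count takes in this pair too. When a further pair of the class is taken up, the gap at ωB97M-V/def2-TZVP is estimated as the gap at M06-2X/def2-TZVP, plus or minus 0.6 kcal/mol in eight cases of ten; a barrier by itself moves by 1.2 kcal/mol in the median, at least twice as far as a gap (0.2 kcal/mol); none of these numbers says how accurate either level is. Worked on this pair: a move of 0.4 kcal/mol, within the allowance of 0.6 kcal/mol; the pair's order, called at M06-2X/def2-TZVP, comes too close to call at ωB97M-V/def2-TZVP.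

How often such an estimate holds was counted on some computed cases of the class; for further cases it may hold less often.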